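Nothing here gets taken on trust, so start with what is drawn: `Clc1ccc([C:2]#[N+:1][S-:4])cc1.CCO[C:5]#[CH:3]>>CCO[c:5]1[s:4][n:1][c:2](-c2ccc(Cl)cc2)[cH:3]1`. The first molecule is `[S-][N+]#Cc1ccc(Cl)cc1`, the second is `C#COCC`, and the drawing ends at `CCOc1cc(-c2ccc(Cl)cc2)ns1`.

In the first molecule, C2 carries a phenyl ring with a chlorine atom in the para position. C2 is triply bonded to N1, and N1 is bonded to S4. N1 bears the formal positive charge and S4 the formal negative one. In the second molecule, C5 carries the ethoxy group through its oxygen, C3 carries a hydrogen, and a triple bond joins C3 and C5.

As drawn, from left to right, this step is a 1,3-dipolar cycloaddition of a nitrile sulfide to an alkyne.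

Compare the two sides of the arrow. Two bonds form: C2-C3 and S4-C5. So C2, the atom with the aryl ring, is joined to C3, the atom with the hydrogen, and S4 is joined to C5, the atom with the ethoxy group. The product as drawn holds a five-membered ring with one sulfur, one nitrogen and three carbons.

The drawing stops there: it names no energy and no sequence. Any figure needs its terms. Barriers are counted from the complex of the two partners; unless something else is named they are given in electronic energy, in the gas phase, at B3LYP-D3(BJ)/def2-SVP. Talk of bonds needs its measure too: by bond order is meant the Wiberg bond order in the IAO basis.

Take C2 and C3, then S4 and C5: how far apart do they stand at the first point to check? 1% into the stretch of the path in which the bonds change, the electronic energy at B3LYP-D3(BJ)/def2-SVP in the gas phase stands at 7.7 kcal/mol above the complex of the two partners; C2-C3 is 2.46 Å long (bond order 0.09), S4-C5 is 3.66 Å long (0.04).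

Where, then, does the transition state lie? The transition state comes at 16% of the stretch of the path in which the bonds change.

How high is it? The calculation finds a barrier in electronic energy above the complex of the two partners at B3LYP-D3(BJ)/def2-SVP in the gas phase that comes to 11.2 kcal/mol. Beside that stands a barrier in electronic energy above the complex of the two partners at ωB97M-V/def2-TZVP//B3LYP-D3(BJ)/def2-SVP in the gas phase that comes to 16.7 kcal/mol.

At that saddle point, which of the two new bonds has moved further? At the transition state, C2-C3 is further along than S4-C5.

And along the whole path, do the two bonds change together or one after the other? Along the path C2-C3 changes before S4-C5. Along the path the bonds change in one stage.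

A sceptic wants that sequence in figures: where does each bond reach the midpoint of its change? C2-C3 reaches half of its change at 25% of the stretch of the path in which the bonds change; S4-C5 reaches half of its change at 60% of that stretch.

Now back to S4 and C5, with C2 and C3 beside them: where do these atoms stand at a point past the transition state? 76% into the stretch of the path in which the bonds change, the electronic energy at B3LYP-D3(BJ)/def2-SVP in the gas phase stands at 37.7 kcal/mol below the complex of the two partners; C2-C3 is 1.47 Å long (bond order 1.09), S4-C5 is 2.40 Å long (0.74). The point at 76% of that stretch is not the path's end: its energy stands 40.8 kcal/mol above the minimum at the product end of the path. The step carries a -78.5 kcal/mol reaction energy in electronic energy between the minima at the two ends of the path at B3LYP-D3(BJ)/def2-SVP in the gas phase. On the same geometries the more reliable ωB97M-V/def2-TZVP gives this step a reaction energy of -86.4 kcal/mol.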